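Start with what the drawing tells you about the groups on the reacting atoms: `CC(C)(C)[N:1]=[N+:7]=[N-:9].FC(F)C[C:2]#[CH:8]>>CC(C)(C)[n:1]1[n:7][n:9][cH:8][c:2]1CC(F)F`. What sits where? N1 carries a tert-butyl group, N7 bears the formal positive charge, and N9, at the far end of the azide, bears the formal negative charge and no substituent. In the alkyne, C2 carries a methylene group that leads on to a difluoromethyl end, and C8 carries a hydrogen.

As drawn, from left to right, this step is a 1,3-dipolar cycloaddition of an azide to an alkyne.

Which end meets which? In the product N1 is bonded to C2 and N9 to C8, so N1-C2 and N9-C8 are the two bonds that form. The product holds a ring of five atoms: N1, N7, N9, C8 and C2. The tert-butyl group and the side chain stand on neighbouring atoms of that ring. At the saddle point, the reacting atoms form a ring of five atoms.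

That saddle point and the minima on both sides were optimised at B3LYP-D3(BJ)/def2-SVP, and every other level here is a single point on those geometries. So you have two questions. How high is the barrier at the level of the geometry? And what does each of the other levels give?

Now for the energies: what follows is electronic energy at B3LYP-D3(BJ)/def2-SVP in the gas phase wherever nothing else is named, with each barrier counted from the separated molecules. The step has a 14.8 kcal/mol barrier above the separated molecules, in electronic energy at B3LYP-D3(BJ)/def2-SVP in the gas phase.

Turn to the single points, one at a time. The first of them gives a 19.8 kcal/mol barrier above the separated molecules, in electronic energy at B3LYP/6-31G(d)//B3LYP-D3(BJ)/def2-SVP in the gas phase. With the same basis set, the next one gives an 18.9 kcal/mol barrier above the separated molecules, in electronic energy at M06-2X/6-31G(d)//B3LYP-D3(BJ)/def2-SVP in the gas phase. Now change the basis set, and you find a 23.5 kcal/mol barrier above the separated molecules, in electronic energy at M06-2X/def2-TZVP//B3LYP-D3(BJ)/def2-SVP in the gas phase. The remaining level gives a 20.2 kcal/mol barrier above the separated molecules, in electronic energy at ωB97X-D/6-311+G(d,p)//B3LYP-D3(BJ)/def2-SVP in the gas phase.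

What about the two ends of the step? The calculation arrives at a reaction energy between the separate, relaxed molecules of the two sides, in electronic energy at B3LYP-D3(BJ)/def2-SVP in the gas phase that comes to -71.3 kcal/mol. The first single point has a reaction energy between the separate, relaxed molecules of the two sides, in electronic energy at B3LYP/6-31G(d)//B3LYP-D3(BJ)/def2-SVP in the gas phase that comes to -65.0 kcal/mol. Next stands a reaction energy between the separate, relaxed molecules of the two sides, in electronic energy at M06-2X/6-31G(d)//B3LYP-D3(BJ)/def2-SVP in the gas phase that comes to -76.4 kcal/mol. Then you have a reaction energy between the separate, relaxed molecules of the two sides, in electronic energy at M06-2X/def2-TZVP//B3LYP-D3(BJ)/def2-SVP in the gas phase that comes to -67.1 kcal/mol. The remaining one is a reaction energy between the separate, relaxed molecules of the two sides, in electronic energy at ωB97X-D/6-311+G(d,p)//B3LYP-D3(BJ)/def2-SVP in the gas phase that comes to -72.0 kcal/mol.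

Back to the barrier: how far does each single point lie from the geometry's own level? Take them in the same order. With B3LYP-D3(BJ)/def2-SVP as the reference, B3LYP/6-31G(d)//B3LYP-D3(BJ)/def2-SVP gives a barrier, counted from the separated molecules, that is 5.0 kcal/mol higher, in electronic energy in the gas phase. Next, with B3LYP-D3(BJ)/def2-SVP as the reference, M06-2X/6-31G(d)//B3LYP-D3(BJ)/def2-SVP gives a barrier, counted from the separated molecules, that is 4.1 kcal/mol higher, in electronic energy in the gas phase. Then, with B3LYP-D3(BJ)/def2-SVP as the reference, M06-2X/def2-TZVP//B3LYP-D3(BJ)/def2-SVP gives a barrier, counted from the separated molecules, that is 8.7 kcal/mol higher, in electronic energy in the gas phase. And for the remaining level, with B3LYP-D3(BJ)/def2-SVP as the reference, ωB97X-D/6-311+G(d,p)//B3LYP-D3(BJ)/def2-SVP gives a barrier, counted from the separated molecules, that is 5.4 kcal/mol higher, in electronic energy in the gas phase.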